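`C[C:5]([CH3:8])=[C:6](C)[C:9](C1CC1)=[O:4]`

A: Take the groups first. C9 carries the carbonyl oxygen O4 and a cyclopropyl ring, and its neighbour C6 carries a methyl group. C6 is double-bonded to C5. C5 bears two methyl groups, and one of them, C8, holds H8.

B: Show me the whole step.

A: Here it is: `C[C:5]([CH3:8])=[C:6](C)[C:9](C1CC1)=[O:4]>>C[C:5](=[CH2:8])/[C:6](C)=[C:9](/C1CC1)[OH:4]`.

B: Which bonds does the drawing change?

A: H8-O4 forms and H8-C8 breaks. C8-C5 rises to a double bond, C6-C9 rises to a double bond, C5-C6 drops to a single bond and C9-O4 drops to a single bond. The step drawn here, read from left to right, is a [1,5] sigmatropic shift of hydrogen from a methyl group, cis to the carbonyl group, to the oxygen of an enone or enal, giving a dienol.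

B: What would one expect from the structures alone?

A: The forecaster reasoned that the step would run uphill, and it argued that the hydrogen would have to leave a strong carbon-hydrogen bond. The forecaster judged the barrier from those two points.

B: And the motion of the hydrogen?

A: The forecaster pictured one synchronous motion in which the breaking and the forming bond would change together.

B: And the position of the transition state?

A: The forecaster reasoned that an uphill step should place it toward the product, so it guessed a late transition state.

B: And the course of the path as a whole?

A: The path was expected to run as one smooth stage through a single transition state.

B: Then to the calculation. On what terms do we read it?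

A: The level is B3LYP-D3(BJ)/def2-SVP in the gas phase, the energies are given in electronic energy and a barrier is counted from the minimum at the reactant end of the path, unless something else is named. Bond orders are Wiberg bond orders in the IAO basis and charges are IAO charges.

B: Where does H8 stand between C8 and O4 near the start of the stretch?

A: 6% into the stretch of the path in which the bonds change, the electronic energy at B3LYP-D3(BJ)/def2-SVP in the gas phase stands at 9.3 kcal/mol above the minimum at the reactant end of the path; H8-O4 is 1.80 Å long (bond order 0.05), H8-C8 is 1.10 Å long (0.88).

B: Where on the path does the transition state lie?

A: The transition state comes at 45% of the stretch of the path in which the bonds change. The blind forecast that the transition state would be late does not hold: early or late is judged here by the bond orders: on average the two forming and breaking bonds have come 55% of their way at the transition state (early under 40%, late over 60%), which makes it central; the place on the way, in per cent of the stretch, is a second measure.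

B: And the order of H8-C8 and H8-O4 along the path?

A: At the transition state, H8-C8 and H8-O4 are about equally far along. H8-O4 reaches half of its change at 44% of the stretch of the path in which the bonds change, and H8-C8 reaches half of its change at 43% of that stretch. The blind forecast that the two bonds would change together along the path is left without a verdict here.

B: How high is the barrier?

A: The calculation gives a 29.9 kcal/mol barrier above the minimum at the reactant end of the path, in electronic energy at ωB97M-V/def2-TZVP//B3LYP-D3(BJ)/def2-SVP in the gas phase. On the path itself the climb comes out as a 26.5 kcal/mol barrier above the minimum at the reactant end of the path, in electronic energy at B3LYP-D3(BJ)/def2-SVP in the gas phase. The blind forecast of 36.0 kcal/mol for the barrier in electronic energy above the minimum at the reactant end of the path at B3LYP-D3(BJ)/def2-SVP in the gas phase turned out 9.5 kcal/mol too high.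

B: And the shape of the path?

A: The blind forecast that the path would run in one stage holds: the path runs in one stage.

B: What do H8-O4 and H8-C8 look like at the far side of the stretch?

A: 95% into the stretch of the path in which the bonds change, the electronic energy at B3LYP-D3(BJ)/def2-SVP in the gas phase stands at 16.2 kcal/mol above the minimum at the reactant end of the path; H8-O4 is 0.98 Å long (bond order 0.75), H8-C8 is 1.85 Å long (0.08). From the point at 95% of that stretch the energy has 4.1 kcal/mol yet to fall to the minimum at the product end of the path. The step has a reaction energy of 12.1 kcal/mol between the minima at the two ends of the path, in electronic energy at B3LYP-D3(BJ)/def2-SVP in the gas phase.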